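`Br[c:8]1o[cH:1][cH:7][cH:2]1.N#C/[CH:5]=[CH:6]/Cl`

What does the group on C8 of the diene do to the barrier of its cycloaddition with an alkene bearing a cyano group and a chlorine, and which other quantity changes along with that barrier from member to member?

The position that varies is C8, a ring carbon of the furan that is bonded to the ring oxygen, and four groups are tried there: bromo in `Br[c:8]1[cH:2][cH:7][cH:1]o1`, ethyl in `CC[c:8]1[cH:2][cH:7][cH:1]o1`, methoxy in `CO[c:8]1[cH:2][cH:7][cH:1]o1` and chloro in `Cl[c:8]1[cH:2][cH:7][cH:1]o1`. Each of these dienes meets one partner, `N#C/[CH:5]=[CH:6]/Cl`, whose double bond joins C5, carrying the cyano group, to C6, carrying a chlorine. C1 is the other ring carbon bonded to the ring oxygen, and it bears hydrogen in every member. C2 and C7 lie between C8 and C1 on the carbon side of the ring and bear hydrogen too. For the bromo member the whole change is written `Br[c:8]1o[cH:1][cH:7][cH:2]1.N#C/[CH:5]=[CH:6]/Cl>>N#C[C@H:5]1[C@@H:1]2O[C@@:8](Br)([CH:2]=[CH:7]2)[C@@H:6]1Cl`; the other three differ from it only in the group on C8.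

All four members share one set of bond changes. Two bonds form, C8-C6 and C1-C5, and no bond breaks. C2-C7 rises to a double bond, and C8-C2, C7-C1 and C6-C5 each drop to a single bond. The reacting atoms C8, C2, C7, C1, C5 and C6 form a ring of six atoms at the transition state. In the product that ring is bridged by the former ring oxygen, which stays bonded to both C8 and C1, and the remaining double bond of the old ring joins C2 and C7.

What differs sits directly on a reacting atom. The varied group stands on C8, the carbon that takes up the new bond to C6, and it stays there in the product, where C8 holds four single bonds: to the ring oxygen, to C2, to C6 and to the group. C1, the other end of the diene, carries no varied group. The members fall into groups by the atom bonded to C8: a halogen in the bromo and chloro members, a carbon in the ethyl member, an oxygen in the methoxy member. In the chloro member, C8 and C6 end up as neighbours that each carry a chlorine.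

How high is the barrier for each group? How far has each of the two new bonds come at the transition state? Do the reaction energy, the length of C1-C5 or the charges on the reacting carbons change from member to member along with the barrier?

Energies are given in electronic energy at ωB97M-V/def2-TZVP//B3LYP-D3(BJ)/def2-SVP in the gas phase, unless something else is named, and a barrier is counted from the separated molecules. Each member's transition state is the endo one; the exo paths are not compared here. In the calculation, the barrier in electronic energy above the separated molecules at ωB97M-V/def2-TZVP//B3LYP-D3(BJ)/def2-SVP in the gas phase for the ethyl member, 19.5 kcal/mol, is lower than that for the bromo member, 21.1 kcal/mol. For the two remaining groups, the computed result is that the barrier in electronic energy above the separated molecules at ωB97M-V/def2-TZVP//B3LYP-D3(BJ)/def2-SVP in the gas phase for the methoxy member, 20.1 kcal/mol, and that for the chloro member, 21.0 kcal/mol, are about the same. Over all four, the calculation finds a range of 1.6 kcal/mol between the lowest and the highest value of the barrier in electronic energy above the separated molecules at ωB97M-V/def2-TZVP//B3LYP-D3(BJ)/def2-SVP in the gas phase in the series.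

The first quantity to set beside these barriers is the reaction energy. The calculation assigns a reaction energy for the bromo member of -15.1 kcal/mol in electronic energy between the separate, relaxed molecules of the two sides at ωB97M-V/def2-TZVP//B3LYP-D3(BJ)/def2-SVP in the gas phase. Next comes a reaction energy for the ethyl member of -15.7 kcal/mol in electronic energy between the separate, relaxed molecules of the two sides at ωB97M-V/def2-TZVP//B3LYP-D3(BJ)/def2-SVP in the gas phase. Beside it stands a reaction energy for the methoxy member of -16.7 kcal/mol in electronic energy between the separate, relaxed molecules of the two sides at ωB97M-V/def2-TZVP//B3LYP-D3(BJ)/def2-SVP in the gas phase. The series is completed by a reaction energy for the chloro member of -15.3 kcal/mol in electronic energy between the separate, relaxed molecules of the two sides at ωB97M-V/def2-TZVP//B3LYP-D3(BJ)/def2-SVP in the gas phase.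

The second quantity concerns the bonds themselves. The bond orders are of Wiberg's kind, in the IAO basis and the charges are IAO charges, at B3LYP-D3(BJ)/def2-SVP. Where does the saddle point lie on the way from the two molecules to the product? The transition state is central in all four members. And how far has each new bond come? C8-C6 stands at 49% of its change in bond order at the transition state of the bromo member, and C1-C5 stands at 43% of its change in bond order. Alongside, C8-C6 stands at 50% of its change in bond order at the transition state of the ethyl member, and C1-C5 stands at 43% of its change in bond order. With the oxygen on the ring carbon, C8-C6 stands at 44% of its change in bond order at the transition state of the methoxy member, and C1-C5 stands at 47% of its change in bond order. C1-C5 and C8-C6 are about equally far along at the transition state of the methoxy member. The last group gives its own pair: C8-C6 stands at 48% of its change in bond order at the transition state of the chloro member, and C1-C5 stands at 43% of its change in bond order.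

What is the length of the new bond at the unsubstituted end of the diene? In rising order of the length of C1-C5 at the transition state: the methoxy member, 2.10 Å; the bromo member, 2.17 Å, and the chloro member, 2.17 Å, and the ethyl member, 2.17 Å, about the same.

The last quantity is the charge on the two carbons that meet at the substituted end. Looking at the atom that bears the group, in rising order of the charge on C8 at the transition state: the bromo member, 0.10 e; the chloro member, 0.16 e; the ethyl member, 0.21 e; the methoxy member, 0.39 e. On its partner atom, in rising order of the charge on C6 at the transition state: the methoxy member, -0.18 e; the ethyl member, -0.15 e, and the bromo member, -0.14 e, and the chloro member, -0.14 e, about the same.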